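On seeing `c1ccc2C[C@H](CO[c:7]3ccc4[c:8](CCC(CN5CC(C5)C(O)=O)=C4C)[cH:3]3)CCc2c1.[CH3:4]>>CC1=C(CC[C:8]2[C@H:3]([CH3:4])[C:7](OC[C@H]3Cc4c(CC3)cccc4)C=CC=21)CN1CC(C(O)=O)C1`, the forecaster reasoned that the methyl radical would attack the ring carbon C3 and form the new C3-C4 bond. The change drawn is an attack of a small carbon radical on a ring carbon of a six-membered aromatic ring. The forecaster reasoned that the ring would become a cyclohexadienyl-type radical with a tetrahedral C3. It reasoned that the new bond would largely repay the aromatic stabilisation given up by the ring. It judged that the transition state would be early and reactant-like. The forecaster compared the step with addition to a plain benzene ring, and it expected several features to bring the barrier slightly below that case. It reasoned that the unpaired electron of the adduct would spread over C7 and C8, and it mistakenly took the spin to run on into the ring alkene, which is attached meta to C3 and so is only cross-conjugated. The forecaster thought that the alkoxy oxygen on C7 should stabilise the adjacent spin. It judged that the alkyl substituent on C8 would give a small benefit. From its mistaken premise about the alkene, the forecaster argued that the supposed extended conjugation would be the main stabilising feature, and it expected this feature to be partly felt at the saddle point. It assumed that the lone hydrogen on C3 would leave the approach of the methyl radical open. The forecaster thought that polar effects would matter little for a nearly neutral radical. It concluded that the barrier should lie a little below the benzene case. Because the transition state should be early, the forming C3-C4 bond should remain long.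

The scale is gas-phase electronic energy, from the separate molecules. The neural network potential OrbMol v2 gave structures and energies. The computation returns a barrier of 8.0 kcal/mol. The blind forecast of 6.5 kcal/mol for the barrier turned out 1.5 kcal/mol too low. The energy balance of the step is a -17.5 kcal/mol reaction energy between the separate, relaxed molecules of the two sides. The path started from a single initial conformer.

The geometry comes next. In the drawn product, C3 is bonded to the methyl carbon C4 and to a hydrogen, and C3-C7 and C8-C3 drop to single bonds. For the first of these ring bonds, the computed structures show C3-C7 of length 1.39 Å at the reactant end of the path, a C3-C7 distance of 1.42 Å in the transition structure and a C3-C7 distance of 1.49 Å at the product end of the path. The other ring bond at C3 has C8-C3 of length 1.38 Å in the path's first minimum, a C8-C3 distance of 1.40 Å in the transition state and a C8-C3 distance of 1.50 Å at the product end of the path. The new bond itself has C3-C4 measuring 1.55 Å at the end of the path. The saddle point of the step has a C3-C4 separation of 2.18 Å at the saddle. The guess of 2.31 Å for C3-C4 ended up 0.13 Å too long. The potential stands in for ωB97M-V/def2-TZVPD. To agree with DFT on like steps, the energy of the separated reactants was raised by four tenths of a kcal/mol.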